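What could the forecaster see, and what not? It had no energy and no length of any kind from the calculation. It had the drawn structures and the bonds that change: `CC(C)(C)O[C@:5](Oc1ccccc1)([N@H+:1]1C[C@@H](N)C[C@H]1C(=O)N1CCC[C@H]1C#N)[O-:4].c1c[c:7](=[O:3])[nH:6]cc1>>C1[C@H]([N:1]([C@@:5](OC(C)(C)C)([OH:4])Oc2ccccc2)C[C@H]1N)C(=O)N1[C@@H](CCC1)C#N.c1ccc[c:7]([OH:3])[n:6]1`. The change drawn is a proton relay via 2-pyridone that turns a zwitterionic tetrahedral adduct into the neutral one.

What can be read from the drawing alone? In the substrate, C5 bears O4, a tert-butoxy group, a phenoxy group and N1. N1 carries H1 and a positive charge, and O4 carries a negative charge. In the pyridone, N6 carries H6, and O3 sits on C7. The bonds O4-H6 and H1-O3 form, while N1-H1 and N6-H6 break. In the products, both charges are gone.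

How high should the barrier be? The forecaster reasoned that a charge-separated adduct would be very unfavourable in the gas phase. It argued that neutralising the charges should release a great deal of energy, and it expected a strongly downhill step. The forecaster thought that the loss of zero-point energy in the stretching modes should shrink the barrier further. The forecaster concluded that the barrier should be low but above zero.

Where should H1 stand at the saddle point? The forecaster pictured one concerted motion with H6 moving toward O4 first. It reasoned that H1 should move as O3 grew basic. The transition state should therefore be mainly about H1 leaving N1. The forecaster thought the ammonium at N1 unusually acidic because of the three electronegative oxygens on C5. With a strong acid and an exergonic step, H1 should lie closer to N1 than to O3. It expected N1-H1 to be clearly stretched, and it expected the new H1-O3 bond to be of a definite length as well.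

Before any number can be weighed, one must ask where it comes from. The origin of the energies and structures is the neural network potential OrbMol v2. The zero is the starting minimum, in gas-phase free energy (low modes after Grimme, 1 atm and 298 K); at the start of the path the molecules form a single complex.

What energy separates the two sides? The calculation puts the step at a reaction energy of -1.6 kcal/mol, between the two end minima, the products lying together as one complex. At this level and from this zero, the step is less downhill than the forecaster expected.

And how high is the saddle point? This step has a barrier of 2.1 kcal/mol. The blind forecast of 4.0 kcal/mol for the barrier lay 1.9 kcal/mol too high. The barrier starts from a single arrangement and conformer of the partners, and a lower one may exist.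

What has to be known next is how H6 sits between N6 and O4. In the reactant the calculated structure has an N6-H6 separation of 1.05 Å at the reactant end of the path, and in the product it has O4-H6 at 1.00 Å at the end of the path. The saddle point has N6-H6 of length 1.36 Å at the saddle and O4-H6 measuring 1.15 Å in the transition state.

Lengths alone leave open how much of each bond remains. GFN2-xTB supplied the bond orders, of Wiberg's kind. For H6, the saddle point shows a bond order of 0.35 for N6-H6 at the saddle point and a bond order of 0.52 for O4-H6. What of the heavy-atom bonds at O4 and O3? Here the same structure has a bond order of 1.13 for C5-O4 and a bond order of 1.36 for O3-C7. For H1, the saddle point shows a bond order of 0.64 for N1-H1 and a bond order of 0.25 for H1-O3.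

That leaves the position of H1 in ångström. On the nitrogen side, the reactant has N1-H1 of length 1.05 Å at the path's reactant end. The saddle point has N1-H1 measuring 1.13 Å at the saddle. The forecast of 1.19 Å for N1-H1 was 0.06 Å too long.

What about the oxygen side? The product has an H1-O3 distance of 1.00 Å at the product end of the path. The saddle point has H1-O3 measuring 1.41 Å at the transition state. The forecast of 1.35 Å for H1-O3 was 0.06 Å too short. The potential aims to copy ωB97M-V/def2-TZVPD. To match DFT on like steps, the energy of the saddle point was lowered by three tenths of a kcal/mol.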